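The forecaster could see the drawn structures, the list of bonds that change, and the level and medium; it could see no energy, no length and no bond order. The reactant is `[H]/[N:6]=[C:9](/[NH:7]N)[C:3](C)(N)[CH2:2]C`. Here C3 is a carbon with four substituents: a methyl group, an amino group, the ethyl group that begins at C2, and the amidine carbon C9. C9 carries the imine nitrogen N6 and the nitrogen N7, and N7 bears H7 and a further amino group. The products are ethane, `C[CH3:2]`, and a three-membered ring, `C[C@@:3]1(N)[NH:6]/[C:9]1=[N:7]\N`. To get from one side to the other, C3-C2 breaks and N7-H7 breaks, while C2-H7 forms and C3-N6 forms. In the drawing, N7-C9 rises to a double bond and C9-N6 drops to a single bond. The reacting atoms form a ring of six atoms at the transition state.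

The forecaster reasoned that an unactivated carbon-carbon single bond would have to break with the departing alkyl carbon picking up a proton. It thought that a step of this kind has no easy precedent. The forecaster argued that the amino and methyl groups on C3 would support positive character there, and it reasoned that the proton on N7 would be acidic enough to help. The forecaster judged the geometric demand to be the hard part, because C2 would have to leave C3 while still reaching H7. It therefore pictured a long carbon-carbon separation at the saddle point, and it expected the hydrogen to be largely handed over to carbon. The forecaster assumed that the small ring would make the step cost energy overall. From this it expected a transition state that is late and a very high barrier.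

The geometry comes before the energies. In the reactant minimum the optimised structure has a C3-C2 distance of 1.55 Å at the reactant end of the path. The saddle point shows a C3-C2 distance of 2.40 Å at the transition state. On this separation, the forecast of 2.35 Å for C3-C2 is 0.05 Å shorter than the calculated value and counts as a hit. The hydrogen is next. It starts with an N7-H7 distance of 1.01 Å at the reactant end of the path, and the saddle point places it with an N7-H7 distance of 1.36 Å at the transition state and a C2-H7 distance of 1.31 Å. The forecast of 1.40 Å for C2-H7 is 0.09 Å longer than the calculated value and counts as a hit. In ethane the same contact ends as a C2-H7 distance of 1.10 Å at the product end of the path. The ring closure is the remaining contact: the calculation finds a C3-N6 distance of 2.44 Å at the transition state, to be set beside a C3-N6 distance of 1.57 Å at the product end of the path.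

Lengths alone do not say how much bonding is present. For what comes now, by bond order is meant the Wiberg bond order in the IAO basis, by charge the IAO charge, at B3LYP-D3(BJ)/def2-SVP. Of the two breaking bonds, C3-C2 has made 73% of its change in bond order at the transition state, and N7-H7 has made 59% of its change in bond order. Of the two forming bonds, C2-H7 has made 52% of its change in bond order, and C3-N6 has made 7% of its change in bond order. Within the amidine unit the saddle point has N7-C9 with a bond order of 1.39 and C9-N6 with a bond order of 1.55. The charges on the two carbons of the breaking bond can be read in pairs. C2 goes from a charge of -0.24 e on C2 at the reactant end of the path to a charge of -0.44 e on C2 at the transition state. C3 goes from a charge of 0.11 e on C3 at the reactant end of the path to a charge of 0.22 e on C3 at the transition state. Over the whole set, the four forming and breaking bonds have made 47% of their change in bond order on average, and the computed structure has a synchronicity of 0.71 at the transition state. As to where the saddle point lies along the path, the blind forecast that the transition state would be late does not hold: the transition state is central.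

The energies remain. For these, the level is ωB97M-V/def2-TZVP//B3LYP-D3(BJ)/def2-SVP in the gas phase and the energies are given in electronic energy, unless something else is named; a barrier is counted from the minimum at the reactant end of the path. Going from the reactant to ethane and the ring compound has a reaction energy in electronic energy between the minima at the two ends of the path at ωB97M-V/def2-TZVP//B3LYP-D3(BJ)/def2-SVP in the gas phase that comes to 42.8 kcal/mol. The climb to the saddle point depends on the functional: the optimisation level itself yields a barrier of 75.2 kcal/mol in electronic energy above the minimum at the reactant end of the path at B3LYP-D3(BJ)/def2-SVP in the gas phase. A single point with the second functional yields a barrier of 82.3 kcal/mol in electronic energy above the minimum at the reactant end of the path at M06-2X/def2-TZVP//B3LYP-D3(BJ)/def2-SVP in the gas phase. The reference method returns a barrier of 82.3 kcal/mol in electronic energy above the minimum at the reactant end of the path at ωB97M-V/def2-TZVP//B3LYP-D3(BJ)/def2-SVP in the gas phase. Regarding this height, the blind forecast of 76.0 kcal/mol for the barrier in electronic energy above the minimum at the reactant end of the path at ωB97M-V/def2-TZVP//B3LYP-D3(BJ)/def2-SVP in the gas phase lies 6.3 kcal/mol under the calculated value.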